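Which number do I quote when someone asks for the barrier of this step?

Look at the bonds in `C[C:6]1(C)[C:7](Br)=[CH:9][CH2:8][S:4]1(=O)=O>>C[C:6](C)=[C:7](Br)[CH:9]=[CH2:8].O=[S:4]=O`: C6-S4 and C8-S4 have to break, and both of them end at S4. The reactant is a five-membered ring. In the same step, C6-C7 rises to a double bond, C9-C8 rises to a double bond, and C7-C9 drops to a single bond. The bromine stays on C7, and the two methyl groups stay on C6.

As drawn, from left to right, this step is a cheletropic loss of sulfur dioxide from a 3-sulfolene to a diene.

How high does the saddle point of this step stand? Does that height depend on the kind of energy, on the level of theory, on the medium? Every number needs its setting named, so we fix one to start from. Our convention is this: unless something else is named, barriers are counted from the reactant at its lowest located minimum and given in electronic energy, in the gas phase, at ωB97M-V/def2-TZVP//B3LYP-D3(BJ)/def2-SVP.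

On that footing, the step faces a barrier of 37.1 kcal/mol above the reactant at its lowest located minimum, in electronic energy at ωB97M-V/def2-TZVP//B3LYP-D3(BJ)/def2-SVP in the gas phase.

Now keep the level and change the kind of energy. Zero-point energy comes first, and the step faces a barrier of 35.1 kcal/mol above the reactant at its lowest located minimum, in electronic energy with zero-point energy at ωB97M-V/def2-TZVP//B3LYP-D3(BJ)/def2-SVP in the gas phase. Enthalpy is next, with a barrier of 35.4 kcal/mol above the reactant at its lowest located minimum, in enthalpy at ωB97M-V/def2-TZVP//B3LYP-D3(BJ)/def2-SVP in the gas phase. The free energy of activation is the difference in free energy between the transition state and the reactant minimum, the quantity that enters the rate constant. Free energy brings a barrier of 34.5 kcal/mol above the reactant at its lowest located minimum, in free energy (harmonic, 1 atm) at ωB97M-V/def2-TZVP//B3LYP-D3(BJ)/def2-SVP in the gas phase. Switching the treatment of the low modes gives a barrier of 34.5 kcal/mol above the reactant at its lowest located minimum, in free energy (low modes after Grimme, 1 atm) at ωB97M-V/def2-TZVP//B3LYP-D3(BJ)/def2-SVP in the gas phase. Switching the standard state gives a barrier of 34.5 kcal/mol above the reactant at its lowest located minimum, in free energy (harmonic, 1 M) at ωB97M-V/def2-TZVP//B3LYP-D3(BJ)/def2-SVP in the gas phase, and switching both gives a barrier of 34.5 kcal/mol above the reactant at its lowest located minimum, in free energy (low modes after Grimme, 1 M) at ωB97M-V/def2-TZVP//B3LYP-D3(BJ)/def2-SVP in the gas phase.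

The same ladder can be climbed at the level that produced the geometries. On its first rung, at B3LYP-D3(BJ)/def2-SVP in the gas phase, electronic energy with zero-point energy in place of electronic energy lowers the barrier, counted from the reactant at its lowest located minimum, by 2.0 kcal/mol. Next, at B3LYP-D3(BJ)/def2-SVP in the gas phase, enthalpy in place of electronic energy lowers the barrier, counted from the reactant at its lowest located minimum, by 1.7 kcal/mol. Then, at B3LYP-D3(BJ)/def2-SVP in the gas phase, free energy (harmonic, 1 atm) in place of electronic energy lowers the barrier, counted from the reactant at its lowest located minimum, by 2.6 kcal/mol.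

Now keep every geometry as it is and change the level of theory. With the saddle point and the minima on both sides kept as optimised at B3LYP-D3(BJ)/def2-SVP, the barrier in electronic energy above the reactant at its lowest located minimum in the gas phase comes to 22.9 kcal/mol at B3LYP-D3(BJ)/def2-SVP, 35.0 kcal/mol at M06-2X/def2-TZVP, 30.5 kcal/mol at PBE0-D3(BJ)/def2-SVP, 35.1 kcal/mol at PBE0-D3(BJ)/def2-TZVP and 37.1 kcal/mol at ωB97M-V/def2-TZVP.

Each of these can also be counted from the level that produced the geometries. Taking them in turn, going from B3LYP-D3(BJ)/def2-SVP to M06-2X/def2-TZVP//B3LYP-D3(BJ)/def2-SVP, in electronic energy in the gas phase, raises the barrier, counted from the reactant at its lowest located minimum, by 12.1 kcal/mol. In the same way, going from B3LYP-D3(BJ)/def2-SVP to PBE0-D3(BJ)/def2-SVP//B3LYP-D3(BJ)/def2-SVP, in electronic energy in the gas phase, raises the barrier, counted from the reactant at its lowest located minimum, by 7.6 kcal/mol. Likewise, going from B3LYP-D3(BJ)/def2-SVP to PBE0-D3(BJ)/def2-TZVP//B3LYP-D3(BJ)/def2-SVP, in electronic energy in the gas phase, raises the barrier, counted from the reactant at its lowest located minimum, by 12.2 kcal/mol.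

One comparison remains: how far does the barrier move? First, the barrier, counted from the reactant at its lowest located minimum, moves by 0.8 kcal/mol on the way from the gas phase into a conductor-like polarizable continuum model of acetonitrile, at B3LYP-D3(BJ)/def2-SVP, in electronic energy: the two values count as about the same. Next, the barrier, counted from the reactant at its lowest located minimum, moves by 0.7 kcal/mol on the way from the gas phase into the SMD (solvation model based on density) continuum model of acetonitrile, at B3LYP-D3(BJ)/def2-SVP, in electronic energy: the two values count as about the same. Then, the barrier, counted from the reactant at its lowest located minimum, moves by 0.5 kcal/mol on the way from the gas phase into a conductor-like polarizable continuum model of toluene, at B3LYP-D3(BJ)/def2-SVP, in electronic energy: the two values count as about the same. Finally, the barrier, counted from the reactant at its lowest located minimum, moves by 0.4 kcal/mol on the way from the gas phase into the SMD (solvation model based on density) continuum model of toluene, at B3LYP-D3(BJ)/def2-SVP, in electronic energy: the two values count as about the same.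

And where does the step lead? The step has a 0.4 kcal/mol reaction energy between the minima at the two ends of the path, in electronic energy at B3LYP-D3(BJ)/def2-SVP in the gas phase. It also has a 12.9 kcal/mol reaction energy between the minima at the two ends of the path, in electronic energy at ωB97M-V/def2-TZVP//B3LYP-D3(BJ)/def2-SVP in the gas phase.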